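A sceptic starts at the reactant end of the path and checks what is actually drawn. The reaction is `Cl[C:2]#[N+:7][O-:3].FC(F)[C:1](C1CC1)=[O:8]>>FC(F)[C@@:1]1(C2CC2)[O:3][N:7]=[C:2](Cl)[O:8]1`. On the left stands `[O-:3][N+:7]#[C:2]Cl`: C2 carries the chlorine atom and a triple bond to N7, and N7 carries O3, with a formal positive charge on N7 and a formal negative charge on O3. Beside it stands `[O:8]=[C:1](C(F)F)C1CC1`: C1 carries a double bond to O8, a difluoromethyl group and a cyclopropyl ring. On the right stands `FC(F)[C@@:1]1(C2CC2)[O:3][N:7]=[C:2](Cl)[O:8]1`, whose ring of five atoms runs C1, O3, N7, C2, O8 and back to C1.

Compare the two sides atom by atom. Two bonds form, C2-O8 and O3-C1. O8-C1 drops to a single bond. C2-N7 is drawn triple on the left and double on the right. The chlorine atom stays on C2, and C1 keeps its difluoromethyl group and its cyclopropyl ring. The step drawn here, read from left to right, is a 1,3-dipolar cycloaddition of a nitrile oxide to a carbonyl group.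

Claims about energies and bonds are worth nothing until their terms are stated. What follows is electronic energy at B3LYP-D3(BJ)/def2-SVP in the gas phase, with each barrier counted from the complex of the two partners, wherever nothing else is named. By bond order is meant the Wiberg bond order in the IAO basis, by charge the IAO charge.

How far apart are C2 and O8 at the opening of the stretch, and O3 and C1, and what does the energy read there? 4% of the way along the stretch of the path in which the bonds change, the electronic energy at B3LYP-D3(BJ)/def2-SVP in the gas phase lies 7.5 kcal/mol above the complex of the two partners; C2-O8 measures 2.35 Å (bond order 0.05), O3-C1 measures 2.42 Å (0.08).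

Where does the transition state lie on that stretch? The transition state comes at 36% of the stretch of the path in which the bonds change. And how far have C2-O8 and O3-C1 moved in bond order at that place, taken on average? At the transition state the two forming bonds stand, on average, at 27% of their change in bond order; under 40% counts as early and over 60% as late, so it is early; the per cent of the stretch measures something else, the place on the way.

How high does that transition state stand? The calculation finds a barrier that comes to 13.1 kcal/mol above the complex of the two partners, in electronic energy at B3LYP-D3(BJ)/def2-SVP in the gas phase. The same saddle point also carries a barrier that comes to 14.1 kcal/mol above the complex of the two partners, in electronic energy at ωB97M-V/def2-TZVP//B3LYP-D3(BJ)/def2-SVP in the gas phase.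

Past the saddle point, what has become of C2-O8 and O3-C1, in length and in bond order? 75% of the way along the stretch of the path in which the bonds change, the electronic energy at B3LYP-D3(BJ)/def2-SVP in the gas phase lies 5.9 kcal/mol below the complex of the two partners; C2-O8 measures 1.54 Å (bond order 0.83), O3-C1 measures 1.82 Å (0.64).

The point at 75% of that stretch is not the path's end: its energy stands 25.1 kcal/mol above the minimum at the product end of the path. The calculation arrives at a reaction energy that comes to -31.0 kcal/mol between the minima at the two ends of the path, in electronic energy at B3LYP-D3(BJ)/def2-SVP in the gas phase. B3LYP-D3(BJ)/def2-SVP puts this step's reaction energy too high: on the same geometries ωB97M-V/def2-TZVP gives -40.5 kcal/mol.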